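`CC[N+:2](=[CH2:5])[O-:6].C/[N:3]=[CH:8]/CC(F)(F)F`

An ethyl group on N2, a methyl group on N3 and a trifluoroethyl side chain on C8: those are the groups I see at the reacting atoms when I look at the drawing, `CC[N+:2](=[CH2:5])[O-:6].C/[N:3]=[CH:8]/CC(F)(F)F>>CC[N:2]1[CH2:5][N:3](C)[C@@H:8](CC(F)(F)F)[O:6]1`. As drawn, from left to right, this step is a 1,3-dipolar cycloaddition of a nitrone to an imine.

The nitrone, `[CH2:5]=[N+:2]([O-:6])CC`, has three atoms in play. C5 is a methylene end: two hydrogens and a double bond to N2. N2 carries the formal plus charge and the ethyl group, and O6, bonded to N2, carries the formal minus charge. The imine, `C/[N:3]=[CH:8]/CC(F)(F)F`, brings two atoms, N3 and C8, joined by a double bond. N3 carries the methyl group. C8 carries one hydrogen and the side chain, in which a methylene stands between C8 and the trifluoromethyl group.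

Now the bookkeeping, the way I do it for any ring closure at my desk. Two bonds form: C5-N3 forms between the methylene end of the nitrone and the imine nitrogen, and O6-C8 forms between the nitrone oxygen and the imine carbon. No bond in the drawing breaks. C5-N2 drops to a single bond, and N3-C8 drops to a single bond. N2-O6 is drawn as a single bond on both sides of the arrow.

The product, `CC[N:2]1[CH2:5][N:3](C)[C@@H:8](CC(F)(F)F)[O:6]1`, is drawn with no formal charges. Its ring runs from N2 to C5, on to N3, on to C8, on to O6 and back to N2. C5 stands between the two nitrogens as a methylene. N3 ends up bonded to three carbons: the methyl carbon, C5 and C8. N2 is bonded to the ethyl group, C5 and O6. C8 stands between N3 and O6, still with its hydrogen and its side chain, and it is the one stereocentre marked in the drawing.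

At the saddle point the reacting atoms form a ring of five atoms, and the shape is exo. How far have C5-N3 and O6-C8 come at that point, and where does this step stand among its kind?

At B3LYP-D3(BJ)/def2-SVP in the gas phase: electronic energies, counted from the complex of the two partners; a bond's progress is the share made of its change in Wiberg bond order between the path's two ends. The step has a barrier of 19.7 kcal/mol and a reaction energy of -14.9 kcal/mol. The saddle point in numbers: C5-N3 2.04 Å (bond order 0.42) and O6-C8 1.97 Å (bond order 0.43). 44%: so far, on the mean, the two forming bonds have come at the saddle point; over 39 steps of the class, computed alike, the median is 44%, and the middle eight tenths run from 39% to 47%: this step lies inside that span. Halved at the median of their reaction energies, -12.6 kcal/mol, these steps show a median of 43% at the saddle points of the more downhill half and of 46% in the other half: in this class the bonds have come less far at the saddle points of the more downhill steps; this step is of the more downhill half. Three classes, computed alike and ordered by their median reaction energies, each with that median and, behind it, the median of how far the bonds have come at its saddle points: 298 steps of the kind a 1,3-dipolar cycloaddition of an azimine to an alkyne: -50.3 kcal/mol, 30%; this step's own class, 39 steps: -12.6 kcal/mol, 44%; 167 steps of the kind a [1,7]-sigmatropic hydrogen shift: -1.8 kcal/mol, 49%. Eight of ten or more of the steps of this step's class keep within 5 points of its median; allow for as much on a next step of the class; less far the more downhill that next step is.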